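In `C[C:6](=[O:9])[N-:8][N+:4]#[C:1]c1ccccc1Cl>>C[c:6]1[o:9][c:1](-c2ccccc2Cl)[n:4][n:8]1`, the bond to be made is C1-O9, no bond has to be broken outright, and N8-C6, C1-N4 and C6-O9 change their order. As drawn, from left to right, this step is a ring closure of an N-acyl nitrile imine to a 1,3,4-oxadiazole.

The reactant is an open chain with an acetyl group at one end and an aryl group at the other. C6 carries a methyl group, a double bond to O9 and a single bond to N8. N8 bears a formal negative charge and no hydrogen, and it is joined by a single bond to N4. N4 bears a formal positive charge and is tied to C1 by a triple bond. The two formal charges cancel, and the molecule is neutral overall. C1 carries the aryl group, a benzene ring with a chlorine atom on the ring carbon adjacent to the one bonded to C1. Along the chain, the atoms run O9, C6, N8, N4, C1, with O9 and C1 at its two ends.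

In the product, the new bond C1-O9 closes a five-membered ring, and no formal charge remains. Written with localised bonds, this ring shows three further changes: N8-C6 rises to a double bond, C1-N4 drops to a double bond, and C6-O9 drops to a single bond. C1 now bears O9, N4 and the aryl group, and C6 bears O9, N8 and the methyl group. No hydrogen atom moves, and the bonds within the aryl and methyl groups stay as drawn.

Both barriers are electronic energies in the gas phase, counted from the reactant at its lowest located minimum, on geometries from B3LYP-D3(BJ)/def2-SVP. This step's barrier reads 6.6 kcal/mol at B3LYP-D3(BJ)/def2-SVP and 4.8 kcal/mol at ωB97M-V/def2-TZVP, a move by -1.8 kcal/mol. In its class, 97 steps computed alike, the same change comes to -1.6 kcal/mol in the median and to between -2.3 kcal/mol and -1.4 kcal/mol in eight of ten: this step lies inside that span. What to allow for on a next step of this class computed alike: 0.7 kcal/mol around the barrier at B3LYP-D3(BJ)/def2-SVP with the class's median added, as in eight of ten or more of these steps. On this step itself 6.6 kcal/mol with the median added gives 5.0 kcal/mol, 0.2 kcal/mol from the 4.8 kcal/mol at ωB97M-V/def2-TZVP: within that allowance; without the median added the miss is 1.8 kcal/mol; this step is one of the 97 steps counted.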